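Student: How far does the barrier of this step shift between two calculations, and what margin do I keep for a further step of its class?

Tutor: Begin with the groups on the drawing: `C[C:4](=[CH2:3])[C:6](c1ccc(Cl)cc1)=[N+:9]=[N-:2]>>C[C:4]1=[C:6](c2ccc(Cl)cc2)[N:9]=[N:2][CH2:3]1`. As drawn, from left to right, this step is a 1,5-electrocyclisation of a vinyldiazo compound to a 3H-pyrazole. In the reactant, C3 is a methylene end with two hydrogens, double-bonded to C4. C4 carries a methyl group and is joined by a single bond to C6. C6 bears a para-chlorophenyl group and the diazo unit, in which N9 has the formal positive charge and the terminal N2 the formal negative charge. In the product both nitrogens carry no formal charge, and C3, C4, C6, N9 and N2 make up a five-membered ring. C3-N2 forms, and this new bond joins the two ends of the chain. C3-C4 drops to a single bond. C4-C6 rises to a double bond. The carbon-nitrogen bond at C6 is drawn single in the product.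

Each barrier stands above the reactant at its lowest located minimum; nothing was optimised in a solvent model: the gas-phase geometries are kept, and the energy in such a model is computed on them as they are; barriers are told in electronic energy, at B3LYP-D3(BJ)/def2-SVP. In a conductor-like polarizable continuum model of acetonitrile this step's barrier is 23.0 kcal/mol; in the SMD (solvation model based on density) continuum model of acetonitrile it is 22.5 kcal/mol; the shift with the change of model is -0.5 kcal/mol. Taking the 97 counted steps of the class together, this change of model moves the barrier by -0.6 kcal/mol in the median; -0.7 kcal/mol to -0.3 kcal/mol covers eight of ten steps; this step, itself counted, lies within that span. Where a further step of this class comes in, take 0.6 kcal/mol off its barrier in the conductor-like model of acetonitrile to estimate the one in the SMD model of acetonitrile; the margin that goes with the estimate is 0.3 kcal/mol, the span's greatest distance from the median; no error of a continuum model is in that margin, only the spread of the shift. Taking this step as the case, 23.0 kcal/mol less 0.6 kcal/mol is 22.4 kcal/mol, while the SMD model of acetonitrile gives 22.5 kcal/mol; the gap, 0.1 kcal/mol, lies inside the margin; without the 0.6 kcal/mol of the rule the gap is 0.5 kcal/mol.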